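Groups first, read off the drawing: `COc1ccc([N:2]([SiH3:9])[C:7](C)=[O:3])cc1>>COc1ccc(/[N:2]=[C:7](\C)[O:3][SiH3:9])cc1`. In the reactant, N2 carries three groups: the silyl group through Si9, the carbonyl carbon C7 and an aryl ring. That ring has a methoxy group para to N2. C7 carries a methyl group and a double bond to O3, so the reactant is an amide whose nitrogen bears silicon and no hydrogen. Si9 has three hydrogens, and N2 is its one other neighbour. O3 is bonded to C7 alone. As drawn, from left to right, this step is a 1,3-shift of a silyl group from nitrogen to oxygen.

Reacting atoms: the chain N2, C7, O3, with Si9 on the nitrogen end of it. The methyl group on C7, the aryl ring on N2, the methoxy group on that ring and the three hydrogens on Si9 sit in the same places on both sides of the arrow. Both sides are neutral as drawn, with no formal charges, and they hold the same atoms, so the two species are isomers. No second molecule appears in the equation.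

Four bonds are on the list. Si9-N2 breaks and Si9-O3 forms, the two of them sharing Si9. Inside the chain, N2-C7 rises to a double bond and C7-O3 drops to a single bond. The product `COc1ccc(/N=C(\C)O[SiH3])cc1` is a silyl imidate: silicon now sits on oxygen, and the nitrogen bears just the aryl ring and its new double bond.

Both barriers count from the reactant at its lowest located minimum, at B3LYP-D3(BJ)/def2-SVP in the gas phase, with geometries and harmonic frequencies of that level; in this class one molecule passes through the saddle point. Vibrations keep half a quantum each even at absolute zero: the zero-point energy; its change on the way to the saddle point goes into the barrier. In electronic energy 12.8 kcal/mol, with zero-point energy 12.7 kcal/mol: this reaction's correction comes to -0.1 kcal/mol. 104 reactions of the class are counted: their median correction is -0.5 kcal/mol, and four of five run from -0.8 kcal/mol to -0.3 kcal/mol. A margin of 0.3 kcal/mol around the electronic barrier less 0.5 kcal/mol took in at least four in five of these reactions: keep it for a further reaction. For this reaction the median correction gives 12.3 kcal/mol, the computed barrier 12.7 kcal/mol: a gap of 0.4 kcal/mol, outside the margin.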